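What could the forecaster see, and what could it not? It could see the drawn structures and the bonds that change; it could see no energy, no distance and no bond order. The reaction as drawn is `C/[N:2]=[CH:7]/[O:5][c:4]1ccc(-c2cccnc2)cn1>>C[N:2]([CH:7]=[O:5])[c:4]1ccc(-c2cccnc2)cn1`.

As drawn, from left to right, this step is a Chapman rearrangement.

What exactly can be read from that drawing? C4 is a carbon of a pyridine ring, next to the ring nitrogen, and a second pyridine ring is attached to the same ring. O5 links C4 to C7, and C7 carries a double bond to N2, which bears the methyl group. On the right-hand side, N2 is bonded to C4, to C7 and to the methyl carbon, and O5 is a carbonyl oxygen on C7. The C4-N2 bond forms and the C4-O5 bond breaks. O5-C7 rises to a double bond, and C7-N2 drops to a single bond.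

The drawing leaves three things open: the height of the barrier, the two distances at the saddle point, and the look of the transition state. Here a reader has only the forecaster's reasoning to go on.

The forecaster pictured an intramolecular substitution at C4, with N2 attacking the ring carbon. The forecaster reasoned that C4 would take on tetrahedral character at the transition state. It reasoned that the ring nitrogen and the second pyridine ring would draw electron density from C4 and lower the barrier. The forecaster judged that the tight cycle through N2, C7, O5 and C4 would push the barrier back up. The forecaster expected both partial bonds to be long and balanced, with C4-N2 slightly shorter than C4-O5. It reasoned that the constrained cycle would force the two partial bonds to be alike. The forecaster concluded that the transition state would be central.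

Before any figure can be trusted, one thing has to be checked: is the stationary point a genuine saddle point? The optimised structure has a single imaginary frequency of 560i cm-1.

How high, then, is the climb? Energies are given in electronic energy at ωB97X-D/def2-TZVP//B3LYP-D3(BJ)/def2-SVP in the gas phase and a barrier is counted from the minimum at the reactant end of the path, unless something else is named. The calculation gives a barrier that comes to 39.6 kcal/mol above the minimum at the reactant end of the path, in electronic energy at ωB97X-D/def2-TZVP//B3LYP-D3(BJ)/def2-SVP in the gas phase. The blind forecast of 33.0 kcal/mol for the barrier in electronic energy above the minimum at the reactant end of the path at ωB97X-D/def2-TZVP//B3LYP-D3(BJ)/def2-SVP in the gas phase turned out 6.6 kcal/mol too low.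

And what is the energy balance of the whole step? The computed step has a reaction energy that comes to -22.5 kcal/mol between the minima at the two ends of the path, in electronic energy at ωB97X-D/def2-TZVP//B3LYP-D3(BJ)/def2-SVP in the gas phase.

The two distances have to be checked one at a time. The forming bond ends with a C4-N2 distance of 1.41 Å at the product end of the path, and the saddle point has a C4-N2 distance of 1.83 Å at the transition state. For this bond, the forecast of 1.95 Å for C4-N2 turned out 0.12 Å too long, which counts as a hit.

The breaking bond starts from a C4-O5 distance of 1.38 Å at the reactant end of the path and stands at a C4-O5 distance of 1.70 Å at the transition state on the saddle point. The forecast of 1.97 Å for C4-O5 turned out 0.27 Å too long. The guess that C4-N2 would be slightly shorter than C4-O5 did not hold: at the saddle point C4-N2 is the longer of the two.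

Distances leave a question open: how much bond is there at that point? The charges are IAO charges and the bond orders are of Wiberg's kind, in the IAO basis, at B3LYP-D3(BJ)/def2-SVP. The transition state has a C4-N2 bond order of 0.50 at the transition state beside a C4-O5 bond order of 0.55. Around C7 the computed structure has an O5-C7 bond order of 1.30 and a C7-N2 bond order of 1.60.

What do the atoms at the ends of the migrating bonds carry? The nitrogen has -0.32 e on N2 at the reactant end of the path and -0.22 e on N2 at the transition state. The oxygen has -0.28 e on O5 at the reactant end of the path and -0.38 e on O5 at the transition state. The ring carbon has 0.31 e on C4 at the reactant end of the path and 0.35 e on C4 at the transition state.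

Does the path pause anywhere? Along the path the bonds change in one stage. How do the two main bonds move along it? Along the path C4-N2 and C4-O5 change together.

What does the imaginary mode itself do? Of the stretching of the two forming and breaking bonds in the imaginary mode, C4-N2 makes up 44%, and of the stretching of the two forming and breaking bonds in the imaginary mode, C4-O5 makes up 56%.

How far have the bonds come at the saddle point? C4-N2 has made 46% of its change in bond order at the transition state, and C4-O5 has made 45% of its change in bond order. On average the two forming and breaking bonds stand at 45% of their change in bond order.

That leaves the look of the transition state: the blind forecast that the transition state would be central holds: this is a central transition state.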